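Fluoro member: `F[C+]([CH:9]=[CH2:6])[CH:5]=[CH2:8]>>FC1=[CH:5][CH2:8][CH2:6][CH+:9]1`. 4-fluorophenyl member: `Fc1ccc([C+]([CH:9]=[CH2:6])[CH:5]=[CH2:8])cc1>>Fc1ccc(C2=[CH:5][CH2:8][CH2:6][CH+:9]2)cc1`.

Read from left to right, both reactions drawn here are of one class: each is a 4 pi electrocyclic ring closure of a pentadienyl cation.

Same in both: a chain of five carbons runs C6, C9, an unlabelled central carbon, C5, C8, with the positive charge drawn on that central carbon. C6 and C8 are the two methylene ends, and each is double-bonded to its neighbour in the reactant. C6-C8 forms; it is the one new bond, and it closes the chain into a ring. C6-C9 drops to a single bond, and C5-C8 drops to a single bond. No bond breaks as drawn. On the product side, the central carbon and C5 are joined by a double bond, and the positive charge is drawn on C9.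

The one thing changed is the group on the central carbon. The fluoro member has a fluorine atom there; the 4-fluorophenyl member has a benzene ring attached through one ring carbon, with fluorine on the ring carbon opposite. This central carbon forms no new bond to another atom of the chain: it sits next to C5 and C9, and two bonds from each of C6 and C8. Each product is a five-membered carbon ring with one ring double bond and one cationic ring carbon, and it keeps its member's group on the former central carbon.

No lower barrier is named where the two lie within 1.0 kcal/mol; a barrier means, for both members, the height above the reactant at its lowest located minimum; the numbers compared are electronic energies at B3LYP-D3(BJ)/def2-SVP; no structure is optimised anew in the solvent model: the geometries are the gas-phase ones.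

In the gas phase the barrier is 18.7 kcal/mol for the fluoro member and 14.9 kcal/mol for the 4-fluorophenyl member; between the two lies a gap of 3.8 kcal/mol, the 4-fluorophenyl member being the lower.

For the fluoro member the barrier in a conductor-like polarizable continuum model of toluene is 16.3 kcal/mol, for the 4-fluorophenyl member it is 12.5 kcal/mol; the gap is 3.8 kcal/mol, and the lower barrier is the 4-fluorophenyl member's.

The change from the gas phase to the conductor-like model of toluene moves the fluoro member's barrier by -2.4 kcal/mol and the 4-fluorophenyl member's by -2.4 kcal/mol; the gap, the 4-fluorophenyl member's barrier less the fluoro member's, stays at -3.8 kcal/mol: unchanged to the tenth.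

With 72 pairs of 38 reactions of this class counted, the sizes of the moves have these medians: 1.9 kcal/mol for a barrier, 0.6 kcal/mol for a gap; for eight of ten gaps the move is 1.1 kcal/mol or less; where the gap is called in the gas phase, in 61 pairs, the order holds in the conductor-like model of toluene in 59, turns in none and is too close to call in 2; the class's count takes in this pair too.

Turning to a further pair of the class, the gap in the conductor-like model of toluene is usually found within 1.1 kcal/mol of the gap in the gas phase; a barrier by itself moves by 1.9 kcal/mol in the median, at least twice as far as a gap (0.6 kcal/mol); these numbers leave aside how near the continuum model comes to the truth.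

This pair's own move of the gap, 0.0 kcal/mol, lies within the 1.1 kcal/mol that covers eight cases of ten; the 4-fluorophenyl member has the lower barrier in the gas phase and in the conductor-like model of toluene alike: the order holds.

How often such an estimate holds was counted on some computed cases of the class; for further cases it may hold less often.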